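The first thought of a forecaster shown these two structures would be of an anion on sulfur meeting a carbon that bears bromine. The reaction as drawn is `CC(C)(C)[S-:6].N#Cc1ccc([CH2:4][Br:1])cc1>>CC(C)(C)[S:6][CH2:4]c1ccc(C#N)cc1.[Br-:1]`.

As drawn, from left to right, this step is a bimolecular nucleophilic substitution of an alkyl halide by an anion. Partner A is `CC(C)(C)[S-:6]`, which bears S6, and partner B is `N#Cc1ccc([CH2:4][Br:1])cc1`, which bears Br1 and C4. As drawn, partner A carries its negative charge on S6, and S6 is joined to a carbon that bears three methyl groups. Partner B is a benzene ring with two groups in para positions: a cyano group and the methylene carbon C4, which bears Br1. Two bonds change: S6-C4 forms and C4-Br1 breaks, and Br1 appears on the product side as the bromide anion.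

The forecaster pictured S6 reaching C4 from the back side with Br1 departing on the opposite side. The forecaster reasoned that sulfur is large, soft and polarizable, and that it would begin a partial bond to carbon at long range. It thought the three methyl groups beside S6 would pose no serious obstacle at a primary carbon. The forecaster judged bromide a good leaving group with a long, weak bond to carbon, and it reasoned that this bond would not need to stretch far to reach the transition state. It reasoned that the ring would spread the partial charge at C4, and that the para cyano group would help carry the negative charge shared by the incoming and departing atoms. The forecaster expected partner A to be held near partner B already in their complex, and it counted the barrier from there.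

The same reasoning was carried over to the geometry. The forecaster reasoned that a soft attacking atom and a good leaving group would give a fairly synchronous transition state. C4-Br1 should be stretched beyond its normal length, and S6-C4 should still be short of bonding distance. The forecaster reasoned that both bonds would be extended to a like degree from their equilibrium values. The forecaster concluded that the transition state would be central.

The calculation takes up these points one at a time. Here the level is ωB97M-V/def2-TZVP//B3LYP-D3(BJ)/ma-def2-SVP (with p functions on hydrogen) in a conductor-like polarizable continuum model of acetonitrile, energies are told in electronic energy and a barrier is measured from the complex of the two partners, save where something else is named; the geometries were optimised in that medium too. The charges are IAO charges and the bond orders are of Wiberg's kind, in the IAO basis, at B3LYP-D3(BJ)/ma-def2-SVP (with p functions on hydrogen).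

Height is the natural place to begin. The computed step has a 7.7 kcal/mol barrier in electronic energy above the complex of the two partners at ωB97M-V/def2-TZVP//B3LYP-D3(BJ)/ma-def2-SVP (with p functions on hydrogen) in a conductor-like polarizable continuum model of acetonitrile. The blind forecast of 9.5 kcal/mol for the barrier in electronic energy above the complex of the two partners at ωB97M-V/def2-TZVP//B3LYP-D3(BJ)/ma-def2-SVP (with p functions on hydrogen) in a conductor-like polarizable continuum model of acetonitrile came out 1.8 kcal/mol too high, which counts as a hit. The same path carries a -40.2 kcal/mol reaction energy in electronic energy between the minima at the two ends of the path at ωB97M-V/def2-TZVP//B3LYP-D3(BJ)/ma-def2-SVP (with p functions on hydrogen) in a conductor-like polarizable continuum model of acetonitrile.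

Attention now moves to the geometry of the saddle point. The optimised structure has an angle S6-C4-Br1 of 169° at the transition state. For the breaking bond the path has C4-Br1 at 2.01 Å at the reactant end of the path and C4-Br1 at 2.27 Å at the transition state. The forecast of 2.35 Å for C4-Br1 came out 0.08 Å too long, which counts as a hit. For the forming bond the optimised structures have S6-C4 at 1.84 Å at the product end of the path and S6-C4 at 2.86 Å at the transition state. The forecast of 2.50 Å for S6-C4 came out 0.36 Å too short. The two bonds are extended less equally than the forecaster expected, with S6-C4 further from its equilibrium length than C4-Br1.

The frontier orbitals come next. Partner A shows the HOMO of partner A at -4.9 eV at B3LYP-D3(BJ)/ma-def2-SVP (with p functions on hydrogen), and partner B shows the LUMO of partner B at -2.2 eV at B3LYP-D3(BJ)/ma-def2-SVP (with p functions on hydrogen). The gap from the HOMO of partner B to the LUMO of partner A at B3LYP-D3(BJ)/ma-def2-SVP (with p functions on hydrogen), 7.5 eV, is larger than the gap from the HOMO of partner A to the LUMO of partner B at B3LYP-D3(BJ)/ma-def2-SVP (with p functions on hydrogen), 2.7 eV. What passes between the partners can be read from the charges. Partner A has given up 0.26 e of charge at the transition state, and partner B has taken up 0.26 e of charge at the transition state.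

The shape that each partner must take on is the next question. The electronic distortion energy of partner B at B3LYP-D3(BJ)/ma-def2-SVP (with p functions on hydrogen) in a conductor-like polarizable continuum model of acetonitrile, 5.8 kcal/mol, is larger than that of partner A, 0.1 kcal/mol. Set beside these costs stands an electronic interaction energy of -6.5 kcal/mol between the two distorted partners at the transition state at B3LYP-D3(BJ)/ma-def2-SVP (with p functions on hydrogen) in a conductor-like polarizable continuum model of acetonitrile.

How far have the two bonds come at the saddle point? The calculation has S6-C4 with a bond order of 0.22 at the transition state and C4-Br1 with a bond order of 0.62. S6-C4 stands at 22% of its change in bond order, and C4-Br1 stands at 33% of its change in bond order. On average the two forming and breaking bonds stand at 28% of their change in bond order. The blind forecast that the transition state would be central does not hold: the transition state is early.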